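`C/[CH:7]=[CH:6]/[CH:3]=[CH:1]/C.c1coc(C[CH:8]=[O:2])c1`

Let us start with what stands on the board. C1 and C7 are the two ends of the diene chain, and each carries a methyl group. C8 is the aldehyde carbon, doubly bonded to O2, and next to C8 sits a methylene group that links it to a furan ring. The reaction as drawn is `C/[CH:7]=[CH:6]/[CH:3]=[CH:1]/C.c1coc(C[CH:8]=[O:2])c1>>C[C@H:7]1[CH:6]=[CH:3][C@@H:1](C)[O:2][C@@H:8]1Cc1ccco1`. The step drawn here, read from left to right, is a hetero-Diels-Alder reaction of a diene with a heterodienophile.

Reading across the arrow, we see that C7-C8 and C1-O2 form. C7-C6, C3-C1 and C8-O2 each drop to a single bond, and C6-C3 rises to a double bond. At the saddle point the reacting atoms form a ring of six atoms, and its shape is exo. The saddle point and the minima on both sides are optimised at B3LYP-D3(BJ)/def2-SVP; each other level is a single point on those geometries.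

Three questions go up on the board. How high is the saddle point at each level? How far does each of those numbers lie from the one at the geometry's own level? And what does each level give for the reaction energy?

For our board, here the level is B3LYP-D3(BJ)/def2-SVP in the gas phase, energies are told in electronic energy and a barrier is measured from the separated molecules, save where something else is named. The calculation starts us off with a 17.1 kcal/mol barrier in electronic energy above the separated molecules at B3LYP-D3(BJ)/def2-SVP in the gas phase. The single points begin with a 28.1 kcal/mol barrier in electronic energy above the separated molecules at B3LYP/6-31G(d)//B3LYP-D3(BJ)/def2-SVP in the gas phase. Beside it we write a 19.6 kcal/mol barrier in electronic energy above the separated molecules at M06-2X/6-31G(d)//B3LYP-D3(BJ)/def2-SVP in the gas phase. The next line carries a 15.6 kcal/mol barrier in electronic energy above the separated molecules at PBE0-D3(BJ)/def2-SVP//B3LYP-D3(BJ)/def2-SVP in the gas phase. We close the column with an 18.7 kcal/mol barrier in electronic energy above the separated molecules at PBE0-D3(BJ)/def2-TZVP//B3LYP-D3(BJ)/def2-SVP in the gas phase.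

Now we turn to the product side. Our computed column opens with a -25.7 kcal/mol reaction energy in electronic energy between the separate, relaxed molecules of the two sides at B3LYP-D3(BJ)/def2-SVP in the gas phase. Under it we put a -16.3 kcal/mol reaction energy in electronic energy between the separate, relaxed molecules of the two sides at B3LYP/6-31G(d)//B3LYP-D3(BJ)/def2-SVP in the gas phase. The next entry is a -32.8 kcal/mol reaction energy in electronic energy between the separate, relaxed molecules of the two sides at M06-2X/6-31G(d)//B3LYP-D3(BJ)/def2-SVP in the gas phase. Then we have a -33.5 kcal/mol reaction energy in electronic energy between the separate, relaxed molecules of the two sides at PBE0-D3(BJ)/def2-SVP//B3LYP-D3(BJ)/def2-SVP in the gas phase. The column ends with a -28.5 kcal/mol reaction energy in electronic energy between the separate, relaxed molecules of the two sides at PBE0-D3(BJ)/def2-TZVP//B3LYP-D3(BJ)/def2-SVP in the gas phase.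

Back to the saddle point, and to the second question, taking the levels in the same order. On the opening line, with B3LYP-D3(BJ)/def2-SVP as the reference, B3LYP/6-31G(d)//B3LYP-D3(BJ)/def2-SVP gives a barrier, counted from the separated molecules, that is 11.0 kcal/mol higher, in electronic energy in the gas phase. On the line below, with B3LYP-D3(BJ)/def2-SVP as the reference, M06-2X/6-31G(d)//B3LYP-D3(BJ)/def2-SVP gives a barrier, counted from the separated molecules, that is 2.5 kcal/mol higher, in electronic energy in the gas phase. Moving down the board, with B3LYP-D3(BJ)/def2-SVP as the reference, PBE0-D3(BJ)/def2-SVP//B3LYP-D3(BJ)/def2-SVP gives a barrier, counted from the separated molecules, that is 1.5 kcal/mol lower, in electronic energy in the gas phase. And to close the row, with B3LYP-D3(BJ)/def2-SVP as the reference, PBE0-D3(BJ)/def2-TZVP//B3LYP-D3(BJ)/def2-SVP gives a barrier, counted from the separated molecules, that is 1.6 kcal/mol higher, in electronic energy in the gas phase.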